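All four paths start from the same pair, `CC[c:7]1[cH:8][cH:1][cH:3]o1` and `CC(=O)/[CH:2]=[CH:6]/Cl`. The first is a five-membered ring holding one oxygen. C7 carries the ethyl group, C3 carries a hydrogen, and both are bonded to the ring oxygen; C8 is bonded to C7, C1 is bonded to C3, and C1 and C8 are bonded to each other. The second is an alkene in which C2 carries the acetyl group and C6 carries the chlorine.

On every path the ring acts as the diene through C7 and C3, and the alkene carbons C2 and C6 close onto those two atoms. The reacting atoms form a ring of six atoms at each transition state, and in each transition state the acetyl carbonyl group is s-cis to the reacting C2-C6 double bond. C8-C1 gains double-bond character. C7-C8 drops to a single bond, C1-C3 drops to a single bond, and C2-C6 drops to a single bond.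

The fork lies in which end meets which. On the ortho paths C7-C2 forms and C3-C6 forms, as in `CC[c:7]1o[cH:3][cH:1][cH:8]1.CC(=O)/[CH:2]=[CH:6]/Cl>>CC[C@@:7]12O[C@@H:3]([CH:1]=[CH:8]1)[C@H:6](Cl)[C@H:2]2C(C)=O`. On the meta paths C7-C6 forms and C3-C2 forms. Each pairing has an endo and an exo path. The four products are `CC[C@]12C=C[C@H](O1)[C@H](Cl)[C@H]2C(C)=O` from endo ortho, `CC[C@@]12C=C[C@@H](O1)[C@H](Cl)[C@H]2C(C)=O` from exo ortho, `CC[C@]12C=C[C@H](O1)[C@@H](C(C)=O)[C@@H]2Cl` from endo meta and `CC[C@]12C=C[C@H](O1)[C@H](C(C)=O)[C@H]2Cl` from exo meta. How long are the two forming bonds at each transition state? How high is each barrier? Do the paths part clearly, and which new bond has come further on each?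

Two conventions come first. Energies are given in electronic energy at ωB97M-V/def2-TZVP//B3LYP-D3(BJ)/def2-SVP in the gas phase, unless something else is named, and a barrier is counted from the separated molecules. Charges are IAO charges and bond orders are Wiberg bond orders in the IAO basis, at B3LYP-D3(BJ)/def2-SVP.

Start with the endo ortho path. Its transition state has C7-C2 at 2.54 Å and C3-C6 at 1.86 Å at the transition state of the endo ortho path. The calculation comes to a barrier of 17.4 kcal/mol in electronic energy above the separated molecules at ωB97M-V/def2-TZVP//B3LYP-D3(BJ)/def2-SVP in the gas phase on the endo ortho path. The step ends with a reaction energy of -14.9 kcal/mol in electronic energy between the separate, relaxed molecules of the two sides at ωB97M-V/def2-TZVP//B3LYP-D3(BJ)/def2-SVP in the gas phase on the endo ortho path.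

What does the exo ortho path do with the same two bonds? Its optimised transition state has C7-C2 at 2.56 Å and C3-C6 at 1.88 Å at the transition state of the exo ortho path. This path shows a barrier of 17.9 kcal/mol in electronic energy above the separated molecules at ωB97M-V/def2-TZVP//B3LYP-D3(BJ)/def2-SVP in the gas phase on the exo ortho path. Its two sides stand at a reaction energy of -13.8 kcal/mol in electronic energy between the separate, relaxed molecules of the two sides at ωB97M-V/def2-TZVP//B3LYP-D3(BJ)/def2-SVP in the gas phase on the exo ortho path.

Now the other pairing of atoms. At the endo meta transition state the calculation has C7-C6 at 1.99 Å and C3-C2 at 2.28 Å at the transition state of the endo meta path. This path has a barrier of 18.9 kcal/mol in electronic energy above the separated molecules at ωB97M-V/def2-TZVP//B3LYP-D3(BJ)/def2-SVP in the gas phase on the endo meta path. Its step ends with a reaction energy of -14.2 kcal/mol in electronic energy between the separate, relaxed molecules of the two sides at ωB97M-V/def2-TZVP//B3LYP-D3(BJ)/def2-SVP in the gas phase on the endo meta path.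

The exo meta transition state has C7-C6 at 1.97 Å and C3-C2 at 2.32 Å at the transition state of the exo meta path. This path comes to a barrier of 18.2 kcal/mol in electronic energy above the separated molecules at ωB97M-V/def2-TZVP//B3LYP-D3(BJ)/def2-SVP in the gas phase on the exo meta path. Its step ends with a reaction energy of -15.0 kcal/mol in electronic energy between the separate, relaxed molecules of the two sides at ωB97M-V/def2-TZVP//B3LYP-D3(BJ)/def2-SVP in the gas phase on the exo meta path.

Do the two ortho paths part? The barrier in electronic energy above the separated molecules at ωB97M-V/def2-TZVP//B3LYP-D3(BJ)/def2-SVP in the gas phase of the endo ortho path and that of the exo ortho path lie 0.5 kcal/mol apart, which counts as about the same. The endo ortho path and the exo ortho path lie too close to name a winner.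

How do the meta paths stand beside the endo ortho path? From the endo meta path to the endo ortho path the barrier in electronic energy above the separated molecules at ωB97M-V/def2-TZVP//B3LYP-D3(BJ)/def2-SVP in the gas phase goes down by 1.5 kcal/mol, from 18.9 kcal/mol to 17.4 kcal/mol. The barrier in electronic energy above the separated molecules at ωB97M-V/def2-TZVP//B3LYP-D3(BJ)/def2-SVP in the gas phase of the exo meta path and that of the endo ortho path lie 0.8 kcal/mol apart, which counts as about the same. Over the four paths the calculation finds a range of 1.5 kcal/mol between the lowest and the highest value of the barrier in electronic energy above the separated molecules at ωB97M-V/def2-TZVP//B3LYP-D3(BJ)/def2-SVP in the gas phase in the series.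

Which new bond has come further at each transition state? Taking the ortho paths in turn, at the transition state of the endo ortho path, C7-C2 is less advanced than C3-C6, and C3-C6 is further along than C7-C2 at the transition state of the exo ortho path. On the meta side, at the transition state of the exo meta path, C3-C2 is less advanced than C7-C6. C3-C2 at the transition state of the endo meta path, 2.28 Å, is longer than C7-C6, 1.99 Å.

And where on the path do the saddle points stand? The transition state is central in all four paths.

One question remains: how is charge shared between the two alkene carbons, C2 with its acetyl group and C6 with its chlorine? At the endo ortho transition state the calculation has a charge of -0.26 e on C2 at the transition state of the endo ortho path and a charge of -0.09 e on C6. The endo meta transition state has a charge of -0.24 e on C2 at the transition state of the endo meta path and a charge of -0.12 e on C6. The exo ortho transition state has a charge of -0.26 e on C2 at the transition state of the exo ortho path and a charge of -0.10 e on C6. The exo meta transition state has a charge of -0.23 e on C2 at the transition state of the exo meta path and a charge of -0.12 e on C6.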